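Which bonds have to be made and broken in `O=[C:4]([CH:2]=[N+:7]=[N-:9])[CH2:3]COC(F)(F)F>>[N:9]#[N:7].O=[C:4]=[CH:2][CH2:3]COC(F)(F)F`, and what barrier does that step carry?

As drawn, from left to right, this step is a Wolff rearrangement.

C3-C2 has to form, and C3-C4 and C2-N7 have to break: one new bond and two lost ones. Two further bonds change their order in the drawn structures. C4-C2 is a single bond in the reactant and rises to a double bond, and N7-N9 is a double bond in the reactant and rises to a triple bond.

The reactant `[N-:9]=[N+:7]=[CH:2][C:4](=O)[CH2:3]COC(F)(F)F` is a neutral open chain with no ring. C2 is a methine carbon: it bears one hydrogen, the carbonyl carbon C4 and the diazo group, in which N7 carries the formal positive charge and N9 the formal negative charge. C4 bears the oxygen by a double bond, and also C2 and C3. C3 is a methylene carbon bound to C4 and to a second methylene carbon. That second carbon holds the ether oxygen, and this oxygen bears the trifluoromethyl group. The second methylene carbon, the ether oxygen and the trifluoromethyl group stand unchanged on both sides of the arrow, and each hydrogen stays on its carbon.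

One molecule gives two. N7 and N9 leave as dinitrogen `N#N`, which has no formal charges. The other product `O=[C:4]=[CH:2][CH2:3]COC(F)(F)F` is a ketene. New in it is the link between C3 and C2: C2 now bears its hydrogen, C3 and the double bond to C4, and C4 bears two double bonds, one to the oxygen and one to C2.

In this class one molecule passes through the saddle point; level, geometries and harmonic frequencies: B3LYP-D3(BJ)/def2-SVP; an ideal gas, 298.15 K, 1 atm; barriers count from the reactant at its lowest located minimum.

A Gibbs free energy of activation adds to the electronic barrier the changes in zero-point energy, thermal enthalpy and, times minus the temperature, entropy.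

The barrier goes from 44.9 kcal/mol in electronic energy to 40.3 kcal/mol in free energy: by -4.6 kcal/mol.

The entropy term alone comes to -1.7 kcal/mol: a single molecule keeps its translation and nearly all its rotation on the way to the saddle point.

In the 104 reactions counted for this class the median correction is -4.9 kcal/mol, four in five from -5.6 kcal/mol to -3.6 kcal/mol; here it lies inside that range.

Among these reactions a correction of -4.9 kcal/mol brought the electronic barrier to the one in free energy, within a margin of 1.3 kcal/mol, in at least four cases in five.

44.9 kcal/mol less 4.9 kcal/mol leaves 40.0 kcal/mol; computed: 40.3 kcal/mol; the gap, 0.3 kcal/mol, lies inside the margin. With the geometries unchanged, a better level, ωB97M-V/def2-TZVP, gives this step an electronic barrier of 34.7 kcal/mol.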